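Notes on this step, read from the reactant end, where the two molecules stand apart and every bond is as drawn. On the left are `COC(=O)[C:5]#[N+:6][N-:3]C` and `C[C:9](c1cccs1)=[O:2]`; on the right is `COC(=O)[C:5]1=[N:6][N:3](C)[C@:9](C)(c2cccs2)[O:2]1`. The step drawn here, read from left to right, is a 1,3-dipolar cycloaddition of a nitrile imine to a carbonyl group.

Take the nitrile imine atom by atom. Its chain runs C5, N6, N3. C5 carries the ester group and is drawn triple-bonded to N6. N6 carries the formal plus charge. N3 carries the formal minus charge and a methyl group. In the carbonyl partner, C9 is double-bonded to O2 and also carries a methyl group and a thiophene ring.

Now the right side, read against the left. Two bonds form: C5-O2 and N3-C9. They tie the outer atoms of the chain, C5 and N3, to the two atoms of the carbonyl group, so a ring closes. Going round it gives C5, N6, N3, C9, O2: five atoms, with O2 joined to C5 and C9 joined to N3. The formal charges are gone on this side. C5-N6 is drawn double here, and O2-C9 drops to a single bond. C9 now holds four different groups: the methyl group, the thiophene ring, O2 and N3. The ester group stays on C5, and the methyl group stays on N3.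

That leaves the path itself, and for that I need the conventions. The setting, unless another is named: electronic energy, B3LYP-D3(BJ)/def2-SVP, the gas phase, with a barrier measured from the complex of the two partners. The charges are IAO charges and the bond orders are of Wiberg's kind, in the IAO basis.

Look at C5-O2 and N3-C9: the point at 2% of the stretch of the path in which the bonds change has an electronic energy at B3LYP-D3(BJ)/def2-SVP in the gas phase of 6.6 kcal/mol above the complex of the two partners, with 2.42 Å for C5-O2 (bond order 0.06), 2.58 Å for N3-C9 (0.06).

Where does the transition state lie? The transition state comes at 35% of the stretch of the path in which the bonds change.

How high does it stand? The saddle point carries a barrier that comes to 11.3 kcal/mol in electronic energy above the complex of the two partners at B3LYP-D3(BJ)/def2-SVP in the gas phase. Beside it stands a barrier that comes to 14.2 kcal/mol in electronic energy above the complex of the two partners at ωB97M-V/def2-TZVP//B3LYP-D3(BJ)/def2-SVP in the gas phase.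

Early or late? Early or late is judged here by the bond orders: on average the two forming bonds have come 24% of their way at the transition state (early under 40%, late over 60%), which makes it early; the place on the way, in per cent of the stretch, is a second measure.

The path has a single stage.

Once again C5-O2 and N3-C9: the point at 49% of the stretch of the path in which the bonds change has an electronic energy at B3LYP-D3(BJ)/def2-SVP in the gas phase of 8.7 kcal/mol above the complex of the two partners, with 1.79 Å for C5-O2 (bond order 0.52), 2.23 Å for N3-C9 (0.30).

The path goes on beyond the point at 49% of that stretch: the energy there is still 45.6 kcal/mol above the minimum at the product end of the path. The step has a reaction energy of -36.9 kcal/mol in electronic energy between the minima at the two ends of the path at B3LYP-D3(BJ)/def2-SVP in the gas phase.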